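Both paths start from the same two molecules, `[CH2:3]=[N+:2]=[N-:4]` and `CC(C)(C)O/[CH:8]=[CH:9]/C`, and both end in a five-membered ring. The molecule with the three-atom chain has C3 at one end, N2 in the middle with a formal positive charge, and N4 at the other end with a formal negative charge. The other molecule carries the double bond C8-C9, with the tert-butoxy group on C8 and a methyl group on C9. In either case C3 and N4 each take a new bond to one carbon of that double bond, while C3-N2 and C8-C9 each drop to a single bond in the same step.

What differs is which end of the chain meets which carbon. The tert-butoxy-bearing carbon at nitrogen path is the reaction `[CH2:3]=[N+:2]=[N-:4].CC(C)(C)O/[CH:8]=[CH:9]/C>>CC(C)(C)O[C@H:8]1[N:4]=[N:2][CH2:3][C@@H:9]1C`: C3-C9 forms, N4-C8 forms, and the ring is `C[C@H]1CN=N[C@@H]1OC(C)(C)C`. The tert-butoxy-bearing carbon at carbon path is the reaction `[CH2:3]=[N+:2]=[N-:4].CC(C)(C)O/[CH:8]=[CH:9]/C>>CC(C)(C)O[C@@H:8]1[CH2:3][N:2]=[N:4][C@H:9]1C`: C3-C8 forms, N4-C9 forms, and the ring is `C[C@@H:9]1[N:4]=[N:2][CH2:3][C@H:8]1OC(C)(C)C`. The names say where C8 ends up bonded: to N4 in the one, to C3 in the other.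

Two things are open. How high does each transition state stand, and can one path be named over the other? And where do the two transition states differ?

What does each transition state look like? On both paths the reacting atoms form a ring of five atoms. A word on the measures used from here on: the charges are IAO charges and the bond orders are of Wiberg's kind, in the IAO basis, at B3LYP-D3(BJ)/def2-SVP. Placed on the way from the two molecules to the ring, the transition state is early in both paths.

How high are the two transition states? Unless something else is named, barriers are counted from the separated molecules and given in electronic energy, in the gas phase, at ωB97M-V/def2-TZVP//B3LYP-D3(BJ)/def2-SVP. Set side by side in the calculation, the barrier in electronic energy above the separated molecules at ωB97M-V/def2-TZVP//B3LYP-D3(BJ)/def2-SVP in the gas phase on the tert-butoxy-bearing carbon at nitrogen path, 19.5 kcal/mol, and that on the tert-butoxy-bearing carbon at carbon path, 19.9 kcal/mol, are about the same.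

Can one path be named over the other? The barrier in electronic energy above the separated molecules at ωB97M-V/def2-TZVP//B3LYP-D3(BJ)/def2-SVP in the gas phase of the tert-butoxy-bearing carbon at carbon path and that of the tert-butoxy-bearing carbon at nitrogen path lie 0.4 kcal/mol apart, which counts as about the same. With that gap in view, the tert-butoxy-bearing carbon at nitrogen path and the tert-butoxy-bearing carbon at carbon path lie too close to name a winner.

Do the two rings differ as products? In one ring the carbon with the tert-butoxy group is bonded to nitrogen and the carbon with the methyl group to the methylene carbon; in the other ring these two places are swapped. The reaction energy in electronic energy between the separate, relaxed molecules of the two sides at ωB97M-V/def2-TZVP//B3LYP-D3(BJ)/def2-SVP in the gas phase on the tert-butoxy-bearing carbon at carbon path, -37.7 kcal/mol, is higher than that on the tert-butoxy-bearing carbon at nitrogen path, -39.4 kcal/mol.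

Which features set the transition states apart? For several measures, the two paths are about the same in the mean share of their change in bond order that the two forming bonds have made, the charge on C3 and the synchronicity, all at the transition state. The atoms whose new neighbours differ remain to be read. N4 meets C8, with its oxygen, on the tert-butoxy-bearing carbon at nitrogen path, and C9, with its methyl group, on the tert-butoxy-bearing carbon at carbon path. The charge on N4 at the transition state of the tert-butoxy-bearing carbon at carbon path, -0.11 e, is more positive than that at the transition state of the tert-butoxy-bearing carbon at nitrogen path, -0.15 e. C8, which carries the oxygen, shows a charge of 0.03 e on C8 at the transition state of the tert-butoxy-bearing carbon at nitrogen path and a charge of 0.04 e on C8 at the transition state of the tert-butoxy-bearing carbon at carbon path. C9, which carries the methyl group, shows a charge of -0.17 e on C9 at the transition state of the tert-butoxy-bearing carbon at nitrogen path and a charge of -0.18 e on C9 at the transition state of the tert-butoxy-bearing carbon at carbon path.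

One further pair of barriers remains: the barrier in electronic energy above the separated molecules at B3LYP-D3(BJ)/def2-SVP in the gas phase on the tert-butoxy-bearing carbon at nitrogen path, 15.5 kcal/mol, is lower than that on the tert-butoxy-bearing carbon at carbon path, 16.6 kcal/mol.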